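A: Start from `[OH:5][CH2:8][CH2:4][CH:3]=[O:2]`. A hydroxyl group, O5 with H5, sits on the methylene carbon C8. C8 is joined to a second methylene carbon, C4, and C4 carries the aldehyde group, C3 with its oxygen O2.

B: And the products?

A: `[OH:2][CH:3]=[CH2:4]` and `[O:5]=[CH2:8]`. One chain becomes two molecules, so the chain is cut between its two methylene carbons: C8-C4 breaks.

B: H5 ends up on the other oxygen.

A: Yes. O5-H5 breaks and O2-H5 forms. The remaining changes are in the drawn bonds. O5-C8 rises to a double bond, C4-C3 rises to a double bond, and C3-O2 drops to a single bond.

B: Count the reacting atoms for me.

A: O2, C3, C4, C8, O5 and H5. At the saddle point they form a ring of six atoms.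

B: Six bonds change in that ring. How high is the barrier, and how does the number move when the level changes?

A: A convention comes before any energy: unless something else is named, an energy here is an electronic energy at B3LYP-D3(BJ)/def2-SVP in the gas phase, and a barrier is counted from the minimum at the reactant end of the path. The saddle point and the minima on both sides of it were optimised there, and every other level is a single point on those geometries.

B: Then the geometry's own level.

A: For the climb the calculation gives a barrier of 35.5 kcal/mol in electronic energy above the minimum at the reactant end of the path at B3LYP-D3(BJ)/def2-SVP in the gas phase.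

B: And between the two ends of the path?

A: There it gives a reaction energy of 21.9 kcal/mol in electronic energy between the minima at the two ends of the path at B3LYP-D3(BJ)/def2-SVP in the gas phase.

B: Take away the dispersion term. What remains?

A: The calculation then gives a barrier of 36.1 kcal/mol in electronic energy above the minimum at the reactant end of the path at B3LYP/def2-SVP//B3LYP-D3(BJ)/def2-SVP in the gas phase. On the size of that term, at B3LYP-D3(BJ)/def2-SVP, in electronic energy, the D3(BJ) dispersion term moves the barrier, counted from the minimum at the reactant end of the path, by 0.6 kcal/mol, which counts as about the same.

B: Which level is next?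

A: The next one gives a barrier of 38.8 kcal/mol in electronic energy above the minimum at the reactant end of the path at M06-2X/def2-TZVP//B3LYP-D3(BJ)/def2-SVP in the gas phase. Against the geometry's own level, in electronic energy in the gas phase, the change from B3LYP-D3(BJ)/def2-SVP to M06-2X/def2-TZVP//B3LYP-D3(BJ)/def2-SVP raises the barrier, counted from the minimum at the reactant end of the path, by 3.3 kcal/mol.

B: Its reaction energy?

A: The calculation gives a reaction energy of 23.4 kcal/mol in electronic energy between the minima at the two ends of the path at M06-2X/def2-TZVP//B3LYP-D3(BJ)/def2-SVP in the gas phase.

B: One level is left. What does it give for the two ends of the path?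

A: It gives a reaction energy of 23.5 kcal/mol in electronic energy between the minima at the two ends of the path at ωB97M-V/def2-TZVP//B3LYP-D3(BJ)/def2-SVP in the gas phase.

B: And for the climb?

A: The calculation gives a barrier of 40.3 kcal/mol in electronic energy above the minimum at the reactant end of the path at ωB97M-V/def2-TZVP//B3LYP-D3(BJ)/def2-SVP in the gas phase.

B: How large is the shift?

A: As the calculation has it, in electronic energy in the gas phase, the change from B3LYP-D3(BJ)/def2-SVP to ωB97M-V/def2-TZVP//B3LYP-D3(BJ)/def2-SVP raises the barrier, counted from the minimum at the reactant end of the path, by 4.8 kcal/mol.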